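`c1cc([CH2:9][C:3][Cl:1])co1`

A: Start with the reacting atoms on the left. C3 has two bonds as drawn, one to Cl1 and one to C9, and it carries no hydrogen. C9, next to it, carries two hydrogens, one of them H9, and it is bonded to the ring. The ring has five members, four carbons and one oxygen. That oxygen is not bonded to the ring carbon that holds the side chain.

B: And the other side? Write the whole step out.

A: Here it is: `c1cc([CH2:9][C:3][Cl:1])co1>>c1cc(/[CH:9]=[CH:3]\[Cl:1])co1`. On the right, the former H9 is bonded to C3, which keeps Cl1, while C9 keeps the ring and one hydrogen.

B: What do we call it?

A: The step drawn here, read from left to right, is a 1,2-shift of hydrogen in a singlet carbene.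

B: Which bonds change as drawn?

A: H9-C3 forms and H9-C9 breaks. C9-C3 rises to a double bond.

B: Then the questions are these. How high is the barrier? From which point is it counted? What happens to the value when the level of theory changes?

A: First the terms. What follows is electronic energy at ωB97M-V/def2-TZVP on geometries from B3LYP-D3(BJ)/def2-SVP in the gas phase, with each barrier counted from the reactant at its lowest located minimum, wherever nothing else is named. On those terms, the step has a barrier of 7.5 kcal/mol above the reactant at its lowest located minimum, in electronic energy at ωB97M-V/def2-TZVP//B3LYP-D3(BJ)/def2-SVP in the gas phase.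

B: The left side is a single molecule. What about the minimum at the reactant end of the path, as a starting point of its own?

A: Counted from there, the step shows a barrier of 7.5 kcal/mol above the minimum at the reactant end of the path, in electronic energy at ωB97M-V/def2-TZVP//B3LYP-D3(BJ)/def2-SVP in the gas phase.

B: Now keep the structures and vary the level. What comes out?

A: Level after level on the same structures (the saddle point and the minima on both sides, from B3LYP-D3(BJ)/def2-SVP), the barrier in electronic energy above the reactant at its lowest located minimum in the gas phase reads 6.6 kcal/mol at B3LYP-D3(BJ)/def2-SVP, 7.9 kcal/mol at B3LYP-D3(BJ)/6-31G(d), 7.5 kcal/mol at ωB97X-D/6-311+G(d,p), 6.8 kcal/mol at ωB97X-D/def2-SVP and 7.5 kcal/mol at ωB97M-V/def2-TZVP.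

B: Take the shifts one at a time, each against the level of the geometries.

A: For the first, going from B3LYP-D3(BJ)/def2-SVP to B3LYP-D3(BJ)/6-31G(d)//B3LYP-D3(BJ)/def2-SVP, in electronic energy in the gas phase, raises the barrier, counted from the reactant at its lowest located minimum, by 1.3 kcal/mol.

B: The next one?

A: Here, going from B3LYP-D3(BJ)/def2-SVP to ωB97X-D/6-311+G(d,p)//B3LYP-D3(BJ)/def2-SVP, in electronic energy in the gas phase, moves the barrier, counted from the reactant at its lowest located minimum, by 0.9 kcal/mol: the two values count as about the same.

B: And the remaining one?

A: Last of all, going from B3LYP-D3(BJ)/def2-SVP to ωB97X-D/def2-SVP//B3LYP-D3(BJ)/def2-SVP, in electronic energy in the gas phase, moves the barrier, counted from the reactant at its lowest located minimum, by 0.2 kcal/mol: the two values count as about the same.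

B: Where does the step lead?

A: The step has a -61.3 kcal/mol reaction energy between the minima at the two ends of the path, in electronic energy at ωB97M-V/def2-TZVP//B3LYP-D3(BJ)/def2-SVP in the gas phase. The calculation also gives a -66.1 kcal/mol reaction energy between the minima at the two ends of the path, in electronic energy at B3LYP-D3(BJ)/def2-SVP in the gas phase.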